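Can you walk me through which bonds change when this compound gives up its nitro group, and in what order?

Gladly, and we start from the drawing. The reactant is `O=C(C(F)(F)F)[C:7]1([N+:5](=[O:2])[O-:8])CCC[CH2:6]1`. It has a five-membered ring. One ring carbon, C7, bears two groups: the nitro group, bound through N5 and carrying O2 and O8, and a carbonyl group that in turn bears the trifluoromethyl group. Next to C7 in the ring stands C6, a methylene carbon, and one of its two hydrogens is H6. The reaction as drawn is `O=C(C(F)(F)F)[C:7]1([N+:5](=[O:2])[O-:8])CCC[CH2:6]1>>O=C(C(F)(F)F)[C:7]1=[CH:6]CCC1.[N:5](=[O:2])[OH:8]`. The step drawn here, read from left to right, is a five-centre loss of nitrous acid from a nitroalkane.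

Now read the changes off the two sides. H6-O8 forms, H6-C6 breaks and C7-N5 breaks. C6-C7 rises to a double bond. The nitrogen leaves C7 with both of its oxygens, and O8 ends up holding the former H6. The carbonyl group stays on C7, and the trifluoromethyl group stays on the carbonyl carbon. That leaves two matters open, and we take them up as we travel along the path: where the transition state lies, and how the bonds keep time with one another.

Two conventions come next: unless something else is named, an energy here is an electronic energy at B3LYP-D3(BJ)/def2-SVP in the gas phase and a barrier is counted from the minimum at the reactant end of the path. Also, by bond order is meant the Wiberg bond order in the IAO basis, by charge the IAO charge. The path has a single stage.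

Begin the walk with H6 and C7 in view: once 2% of the stretch of the path in which the bonds change lies behind, the electronic energy at B3LYP-D3(BJ)/def2-SVP in the gas phase has come to 6.8 kcal/mol above the minimum at the reactant end of the path; H6-O8 measures 2.14 Å (bond order 0.02), H6-C6 measures 1.10 Å (0.92), C7-N5 measures 1.69 Å (0.73).

Where does the transition state lie? The transition state comes at 78% of the stretch of the path in which the bonds change. How high does that saddle point stand? The calculation puts it at a 38.7 kcal/mol barrier at B3LYP-D3(BJ)/def2-SVP in the gas phase, in electronic energy, above the minimum at the reactant end of the path. Beside that value stands a 43.6 kcal/mol barrier at ωB97M-V/def2-TZVP//B3LYP-D3(BJ)/def2-SVP in the gas phase, in electronic energy, above the minimum at the reactant end of the path. How far have the three drawn bonds moved by then? The three forming and breaking bonds have made 61% of their change in bond order at the transition state, on average: by that measure (under 40% early, over 60% late) it is late; where it lies on the way, in per cent of the stretch, is another measure.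

Now look at H6 and C7 again at this saddle point: once 78% of the stretch of the path in which the bonds change lies behind, the electronic energy at B3LYP-D3(BJ)/def2-SVP in the gas phase has come to 38.7 kcal/mol above the minimum at the reactant end of the path; H6-O8 measures 1.29 Å (bond order 0.40), H6-C6 measures 1.34 Å (0.43), C7-N5 measures 2.31 Å (0.18).

From the point at 78% of that stretch the energy has 28.1 kcal/mol yet to fall to the minimum at the product end of the path. The step carries a reaction energy of 10.6 kcal/mol at B3LYP-D3(BJ)/def2-SVP in the gas phase, in electronic energy, between the minima at the two ends of the path.

Do H6-C6 and H6-O8 change together, or one after the other? Along the path H6-C6 and H6-O8 change together. And where does C7-N5 stand beside those two at the transition state? At the transition state, H6-O8 is less advanced than C7-N5, and at the transition state, H6-C6 is less advanced than C7-N5.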